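Two bonds have to be made in `CC(=O)[C:4]#[N+:7][N-:8]C.c1cncc([C:6]#[CH:5])c1>>CC(=O)[c:4]1[n:7][n:8](C)[c:6](-c2cccnc2)[cH:5]1`: C4-C5 and N8-C6. No bond has to be broken outright. On the left-hand partner, `C[N-:8][N+:7]#[C:4]C(C)=O`, C4 carries the acetyl group and is drawn with a triple bond to N7. N7 bears the plus charge, and its neighbour N8 bears the minus charge and a methyl group. The other partner, `[CH:5]#[C:6]c1cccnc1`, is a terminal alkyne: C5 is the end carbon with its hydrogen, and C6 carries the pyridine ring. So C4 has to bond to the end carbon C5, and N8 has to bond to C6, the carbon with the ring on it. In the product, `CC(=O)[c:4]1[cH:5][c:6](-c2cccnc2)[n:8](C)[n:7]1`, a new five-membered ring runs through C4, N7, N8, C6 and C5. The acetyl group stays on C4, the methyl group stays on N8 and the pyridine ring stays on C6, so the substituents on the new ring can be read straight off the drawing. C4-N7, N7-N8 and C5-C6 are ring bonds in that drawing.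

As drawn, from left to right, this step is a 1,3-dipolar cycloaddition of a nitrile imine to an alkyne.

A chemist planning this step wants three things from the calculation: the height of the climb, the place of the transition state on the path, and the order in which the new bonds form. For what comes, energies are given in electronic energy at B3LYP-D3(BJ)/def2-SVP in the gas phase and a barrier is counted from the complex of the two partners, unless something else is named. In addition, bond orders are Wiberg bond orders in the IAO basis and charges are IAO charges.

How high is the climb? It comes out as an 8.2 kcal/mol barrier in electronic energy above the complex of the two partners at B3LYP-D3(BJ)/def2-SVP in the gas phase. Beside it stands a 10.6 kcal/mol barrier in electronic energy above the complex of the two partners at ωB97M-V/def2-TZVP//B3LYP-D3(BJ)/def2-SVP in the gas phase.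

Where does the transition state lie? The transition state is reached at 10% of the stretch of the path in which the bonds change. Judged by how far the bond changes have come at the transition state, 11% on average (under 40% early, over 60% late), the transition state is early; the per cent of the stretch says where it lies on the way, which is another measure.

Now look at C4-C5 and N8-C6. 25% into the stretch of the path in which the bonds change, the electronic energy at B3LYP-D3(BJ)/def2-SVP in the gas phase stands at 1.5 kcal/mol above the complex of the two partners; C4-C5 is 1.85 Å long (bond order 0.61), N8-C6 is 2.78 Å long (0.19).

Do the two new bonds form together, or one after the other? Along the path N8-C6 lags behind C4-C5. C4-C5 has made half of its change by 27% of the stretch of the path in which the bonds change, and N8-C6 has made half of its change by 68% of that stretch. Along the path the bonds change in one stage.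

Now C4-C5 and N8-C6 once more. 76% into the stretch of the path in which the bonds change, the electronic energy at B3LYP-D3(BJ)/def2-SVP in the gas phase stands at 45.8 kcal/mol below the complex of the two partners; C4-C5 is 1.44 Å long (bond order 1.15), N8-C6 is 1.97 Å long (0.74).

The path goes on beyond the point at 76% of that stretch: the energy there is still 58.3 kcal/mol above the minimum at the product end of the path. The step has a reaction energy that comes to -104.1 kcal/mol in electronic energy between the minima at the two ends of the path at B3LYP-D3(BJ)/def2-SVP in the gas phase.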